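`C[S@@:5](=[O:2])[S:4][CH2:6]C1CCCC1`

Notes to self. Five atoms make up the ring in which the bonds change: H6, C6, S4, S5 and O2, with H6 closing it between C6 and O2. The reaction as drawn: `C[S@@:5](=[O:2])[S:4][CH2:6]C1CCCC1>>C[S:5][OH:2].C1CCC([CH:6]=[S:4])C1`. As drawn, from left to right, this step is a syn elimination of a thiosulfinate over five centres, giving a thiocarbonyl compound and a sulfenic acid.

The left side is one molecule, `C[S@@:5](=[O:2])[S:4][CH2:6]C1CCCC1`. Its two sulfur atoms are bonded to each other: S5 carries a methyl group and a double bond to O2, and S4 is bonded to the methylene carbon C6. C6 bears the cyclopentyl ring, H6 and a second hydrogen. S5 is drawn as a stereocentre with a fixed configuration.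

The right side is two molecules. The sulfenic acid `C[S:5][OH:2]` holds the methyl-bearing sulfur S5, and O2 is its hydroxyl oxygen. The thiocarbonyl compound `[S:4]=[CH:6]C1CCCC1` holds the cyclopentyl ring, and S4 is its thiocarbonyl sulfur.

H6-O2 forms, the one new bond between atoms that were unbonded on the left. H6-C6 breaks. S4-S5 breaks, and that bond is the link between the two halves of the reactant. C6-S4 rises to a double bond. S5-O2 drops to a single bond. S5 has two neighbours in the sulfenic acid, and its stereo mark is gone.

Throughout this class one molecule becomes two; energies, geometries and harmonic frequencies alike come from B3LYP-D3(BJ)/def2-SVP, gas phase; both reaction energies are differences between the separate, relaxed molecules of the two sides, product side less reactant side; free energies are for ideal gases at 298.15 K, each species at 1 atm. The electronic reaction energy of this step, 16.3 kcal/mol, becomes 0.8 kcal/mol in free energy: the correction amounts to -15.5 kcal/mol. -13.4 kcal/mol is the entropy term by itself: splitting one molecule into two trades vibration for translation and rotation; zero-point energy and thermal enthalpy make up the other -2.1 kcal/mol of the correction. Leaving the class aside and counting all 8,144 computed steps in which one molecule becomes two, none larger than 24 non-hydrogen atoms, the median of the corrections is -15.1 kcal/mol and four in five fall between -17.1 kcal/mol and -13.3 kcal/mol; where no class is known, take 15.1 kcal/mol off the electronic reaction energy and keep a margin of 2.0 kcal/mol. That margin comes from the steps counted, most of which lose a small molecule, and does not hold for every class: many steps that split a molecule take off about 18 kcal/mol. Counting this class alone, 83 steps give a median correction of -14.2 kcal/mol, four in five between -15.4 kcal/mol and -13.5 kcal/mol; this step lies under that range. The class's rule gives a further step's reaction energy in free energy as its electronic reaction energy less 14.2 kcal/mol, give or take 1.2 kcal/mol, that range's farthest reach from its median; it is the correction's spread that the margin measures: how accurate the reaction energy is at this level is another matter. This step by the coarser rule: 1.2 kcal/mol, against 0.8 kcal/mol from the calculation, a gap of 0.4 kcal/mol, inside that rule's margin of 2.0 kcal/mol. With the class's median instead, 16.3 kcal/mol less 14.2 kcal/mol makes 2.1 kcal/mol, 1.3 kcal/mol away from the computed 0.8 kcal/mol, outside the class's margin of 1.2 kcal/mol; of the two the rule by the count of molecules lands nearer.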